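`Br/[CH:4]=[CH:2]/[CH:1]=[CH2:3].COC(=O)[CH:5]=[CH2:8]`

What happens to the barrier of this cycloaddition with methyl acrylate when the group on C4 of the diene changes?

Let us take it slowly, and start with the drawings and with what sits on the reacting atoms. In the acrylate, `[CH2:8]=[CH:5]C(=O)OC`, the ester group sits on C5, and C8 is a bare methylene end. In the diene, C3 is also a bare methylene end, and C4 carries the group that varies. Here is the bromo member with its labels: `Br/[CH:4]=[CH:2]/[CH:1]=[CH2:3].COC(=O)[CH:5]=[CH2:8]>>COC(=O)[C@@H:5]1[CH2:3][CH:1]=[CH:2][C@@H:4](Br)[CH2:8]1`.

The same bonds change in all four members. Two bonds form, C3-C5 and C4-C8, and the reacting atoms make a ring of six atoms at the transition state. C1-C2 rises to a double bond, C3-C1 drops to a single bond, C2-C4 drops to a single bond, and C5-C8 drops to a single bond. In the six-membered ring of the product, C8 stands between C5 and C4, with the ester group on one side of it and the varied group on the other.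

Now look at what differs. In the bromo and fluoro members, C4 bears a single halogen atom: `[CH2:3]=[CH:1]/[CH:2]=[CH:4]/Br` and `[CH2:3]=[CH:1]/[CH:2]=[CH:4]/F`. In the trifluoromethyl member, `[CH2:3]=[CH:1]/[CH:2]=[CH:4]/C(F)(F)F`, C4 bears a carbon that carries three fluorines. In the nitro member, `[CH2:3]=[CH:1]/[CH:2]=[CH:4]/[N+](=O)[O-]`, C4 bears a nitrogen with a formal positive charge and two oxygens. Each of these groups sits directly on an atom that forms a new bond.

What barriers would one foresee from these drawings alone? The forecaster reasoned that the acrylate would be the acceptor and that the barrier should fall as the diene became richer and more polarizable. It expected that the bromo diene would have the lowest barrier because bromine should be large and polarizable and should withdraw only weakly by induction. The forecaster expected that the fluoro diene would come next because fluorine should be a much stronger inductive sink. It expected that the trifluoromethyl diene would stand above that because this group should withdraw purely by induction. The forecaster expected that the nitro diene would have the highest barrier because the nitro group should withdraw both by induction and by conjugation.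

Now we need energies, and one convention comes with them. Unless something else is named, an energy here is an electronic energy at ωB97M-V/def2-TZVP on geometries from B3LYP-D3(BJ)/def2-SVP in the gas phase, and a barrier is counted from the separated molecules.

Next, the four barriers themselves. The blind forecast that the barriers would rise in the order the bromo member, the fluoro member, the trifluoromethyl member and the nitro member stays open: the calculation does not settle it: in rising order of the barrier in electronic energy above the separated molecules at ωB97M-V/def2-TZVP//B3LYP-D3(BJ)/def2-SVP in the gas phase: the nitro member, 16.7 kcal/mol, and the fluoro member, 17.0 kcal/mol, and the bromo member, 17.2 kcal/mol, and the trifluoromethyl member, 17.2 kcal/mol, about the same. The four values span a range of 0.5 kcal/mol between the lowest and the highest value of the barrier in electronic energy above the separated molecules at ωB97M-V/def2-TZVP//B3LYP-D3(BJ)/def2-SVP in the gas phase in the series. The same geometries also carry barriers of their own, with a range of 0.8 kcal/mol between the lowest and the highest value of the barrier in electronic energy above the separated molecules at B3LYP-D3(BJ)/def2-SVP in the gas phase in the series.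

Which other quantity changes from member to member? Take one at a time, starting with the reaction energy. In rising order of the reaction energy in electronic energy between the separate, relaxed molecules of the two sides at ωB97M-V/def2-TZVP//B3LYP-D3(BJ)/def2-SVP in the gas phase: the bromo member, -49.4 kcal/mol, and the trifluoromethyl member, -48.9 kcal/mol, and the fluoro member, -48.7 kcal/mol, and the nitro member, -48.4 kcal/mol, about the same.

Next come the two new bonds at the transition state, judged by their lengths. Begin with the two halogen members. C4-C8 at the transition state of the bromo member, 2.14 Å, is shorter than C3-C5, 2.38 Å, and C4-C8 at the transition state of the fluoro member, 2.11 Å, is shorter than C3-C5, 2.42 Å. For the two remaining groups, C4-C8 at the transition state of the trifluoromethyl member, 2.16 Å, is shorter than C3-C5, 2.39 Å, and C3-C5 at the transition state of the nitro member, 2.36 Å, is longer than C4-C8, 2.16 Å.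

Lengths are one way to follow a bond; bond orders are another, and the bond orders are of Wiberg's kind, in the IAO basis, at B3LYP-D3(BJ)/def2-SVP. The transition state is early in all four members. Take the bromo member again. C3-C5 stands at 29% of its change in bond order at the transition state of the bromo member, and C4-C8 stands at 40% of its change in bond order. The fluoro member comes next on the same measure. C3-C5 stands at 28% of its change in bond order at the transition state of the fluoro member, and C4-C8 stands at 41% of its change in bond order. Move now to the group with a carbon on C4. C3-C5 stands at 29% of its change in bond order at the transition state of the trifluoromethyl member, and C4-C8 stands at 40% of its change in bond order. That leaves the group with a nitrogen on C4. C3-C5 stands at 31% of its change in bond order at the transition state of the nitro member, and C4-C8 stands at 39% of its change in bond order.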